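`O=[C:2]([CH:5]=[N+:1]=[N-:4])[CH2:7]CC1CCCC1`

Read off the drawing: the carbonyl carbon C2 bears the oxygen and has two carbon neighbours, the diazo carbon C5 and the methylene carbon C7, in `O=[C:2]([CH:5]=[N+:1]=[N-:4])[CH2:7]CC1CCCC1>>[N:4]#[N:1].O=[C:2]=[CH:5][CH2:7]CC1CCCC1`. The step drawn here, read from left to right, is a Wolff rearrangement.

The reactant is a diazo ketone, one neutral molecule with two formal charges inside it: N1 carries the plus and the terminal N4 the minus. C5 bears one hydrogen besides its bonds to C2 and N1. As drawn, C5 is double-bonded to N1, and N1 is double-bonded to N4. C7 carries two hydrogens and starts the alkyl chain. That chain runs on through one further methylene group, which carries a cyclopentane ring of five carbons. The ring and that further methylene group keep all their bonds in this reaction.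

Now the changes, atom by atom. C5-N1 breaks, and N1 and N4 leave as dinitrogen, with N1-N4 rising to a triple bond. C7-C2 breaks, and the new bond C7-C5 forms, so the alkyl chain now hangs on the former diazo carbon. C2-C5 rises to a double bond. The drawing by itself does not tell in what sequence these changes run.

What is new in the organic product is the ketene unit: C2 now bears two double bonds, one to the oxygen and one to C5, and C5 bears its hydrogen and C7. Neither product carries a formal charge.

On geometries from B3LYP-D3(BJ)/def2-SVP throughout: electronic energies in the gas phase, with barriers from the reactant at its lowest located minimum. This step's barrier reads 43.7 kcal/mol at B3LYP/def2-SVP and 43.0 kcal/mol at B3LYP-D3(BJ)/def2-SVP, a move by -0.7 kcal/mol. That move has a median of 0.0 kcal/mol in its class (101 steps computed alike) and runs from -0.7 kcal/mol to +0.8 kcal/mol in eight of ten: this step lies at the lower edge of that span. The class's median move, 0.0 kcal/mol, is small: what counts on a next step of this class computed alike is the allowance: the barrier at B3LYP/def2-SVP with the median added came within 0.8 kcal/mol of the barrier at B3LYP-D3(BJ)/def2-SVP in eight of ten or more of these steps. For this step too the sum came within the allowance: 43.7 kcal/mol, 0.7 kcal/mol from its barrier at B3LYP-D3(BJ)/def2-SVP; without the median added the miss is 0.7 kcal/mol; this step is itself among the 101 steps counted. On the same geometries the more reliable ωB97M-V/def2-TZVP gives this step a barrier of 34.1 kcal/mol.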